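Two bonds have to be made in `N#CC[N:5]=[N+:1]=[N-:9].C[C:7]#[C:3]Cc1ccccc1>>C[c:7]1[n:9][n:1][n:5](CC#N)[c:3]1Cc1ccccc1`: N5-C3 and N9-C7. Does anything have to break outright? The drawing shows no such bond: N1-N9 and C3-C7 both stand in the product, as parts of the new ring. Take the atoms one at a time. N5 carries a methylene that bears the cyano group, and N9 is the end of the azide. C3 carries the methylene of the benzyl group, and C7 carries a methyl group. N1, the central nitrogen of the azide, ends up between N5 and N9. The product is a ring of five atoms, three nitrogens in a row and two carbons.

The step drawn here, read from left to right, is a 1,3-dipolar cycloaddition of an azide to an alkyne.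

What has to be known before any energy can be trusted as a statement about this step? First, where the structures come from. The saddle point and the minima on both sides were optimised at B3LYP-D3(BJ)/def2-SVP, and the other two levels, M06-2X/6-31G(d) and PBE0-D3(BJ)/def2-SVP, are single points on those structures. That leaves open questions. How high is the barrier? What happens to that number when the same structures go to another level? One convention comes first: unless something else is named, an energy here is an electronic energy at B3LYP-D3(BJ)/def2-SVP in the gas phase and a barrier is counted from the separated molecules.

Take the first single point and ask what it does to the barrier. Going from B3LYP-D3(BJ)/def2-SVP to M06-2X/6-31G(d)//B3LYP-D3(BJ)/def2-SVP, in electronic energy in the gas phase, raises the barrier, counted from the separated molecules, by 4.4 kcal/mol. The same question goes to the second single point. Going from B3LYP-D3(BJ)/def2-SVP to PBE0-D3(BJ)/def2-SVP//B3LYP-D3(BJ)/def2-SVP, in electronic energy in the gas phase, moves the barrier, counted from the separated molecules, by 0.5 kcal/mol: the two values count as about the same.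

Those are differences, and a careful reader still wants the values behind them. One set of structures, the saddle point and the minima on both sides as optimised at B3LYP-D3(BJ)/def2-SVP, gives a barrier in electronic energy above the separated molecules in the gas phase of 10.0 kcal/mol at B3LYP-D3(BJ)/def2-SVP, 14.4 kcal/mol at M06-2X/6-31G(d) and 10.5 kcal/mol at PBE0-D3(BJ)/def2-SVP.

The barrier leaves one quantity open: how much energy separates the two ends of the step? The same three levels have to answer it, each for itself. From the optimised minima, the calculation arrives at a reaction energy that comes to -76.9 kcal/mol in electronic energy between the separate, relaxed molecules of the two sides at B3LYP-D3(BJ)/def2-SVP in the gas phase. The first single point yields a reaction energy that comes to -81.5 kcal/mol in electronic energy between the separate, relaxed molecules of the two sides at M06-2X/6-31G(d)//B3LYP-D3(BJ)/def2-SVP in the gas phase. The second single point yields a reaction energy that comes to -85.7 kcal/mol in electronic energy between the separate, relaxed molecules of the two sides at PBE0-D3(BJ)/def2-SVP//B3LYP-D3(BJ)/def2-SVP in the gas phase. Outside that comparison, ωB97M-V/def2-TZVP, which benchmarks usually find more accurate, gives this step a barrier of 16.4 kcal/mol and a reaction energy of -76.6 kcal/mol on the same geometries.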